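When the four-membered ring of `CC(=O)C1=CC(=O)[C@@H]1[Si](C)(C)C` opens, what separates the path to the Z-alkene from the path to the E-alkene?

Start with the labelled structure, `CC(=O)[C:3]1=[CH:5][C:6](=O)[C@@H:2]1[Si](C)(C)C`. The ring is made of four carbon atoms, and the groups on them can be read straight off the drawing. C6 is the ring carbonyl carbon, doubly bonded to its oxygen. C2, its neighbour, is a saturated ring carbon that bears one hydrogen and the trimethylsilyl group. C3, the other ring neighbour of C2, bears the acetyl group and is doubly bonded to C5, which carries one hydrogen and is bonded to C6.

Both paths make the same bond changes from the same reactant. The Z-alkene path runs `CC(=O)[C:3]1=[CH:5][C:6](=O)[C@@H:2]1[Si](C)(C)C>>CC(=O)/[C:3]([CH:5]=[C:6]=O)=[CH:2]\[Si](C)(C)C`, and the E-alkene path runs `CC(=O)[C:3]1=[CH:5][C:6](=O)[C@@H:2]1[Si](C)(C)C>>CC(=O)/[C:3]([CH:5]=[C:6]=O)=[CH:2]/[Si](C)(C)C`. In both, C6-C2 breaks. C6-C5 rises to a double bond, which gives the ketene end of the chain. C3-C2 rises to a double bond, and C5-C3 drops to a single bond. No ring remains in either product. C3 keeps its acetyl group and now bears the chain of C5 and C6, while C2 keeps its hydrogen and the trimethylsilyl group. The fork lies in the arrangement about C3-C2, Z in `CC(=O)/C(C=C=O)=C\[Si](C)(C)C` and E in `CC(=O)/C(C=C=O)=C/[Si](C)(C)C`.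

Progress along a bond is judged here by its order, and bond orders are Wiberg bond orders in the IAO basis, at B3LYP-D3(BJ)/def2-SVP. Three questions are open. How far has C6-C2 come at each transition state? How high is the barrier on each path? How do the two reaction energies compare?

Take the transition states of the two paths. The two paths are about the same in the C6-C2 distance and the share of its change in bond order that C6-C2 has made, all at the transition state. On where each saddle point stands, the transition state is central in both paths.

Energies come next. Energies are given in electronic energy at ωB97M-V/def2-TZVP//B3LYP-D3(BJ)/def2-SVP in the gas phase, unless something else is named, and a barrier is counted from the reactant at its lowest located minimum. Setting the two paths side by side, going from the E-alkene path to the Z-alkene path raises the barrier in electronic energy above the reactant at its lowest located minimum at ωB97M-V/def2-TZVP//B3LYP-D3(BJ)/def2-SVP in the gas phase by 2.9 kcal/mol, from 25.3 kcal/mol to 28.2 kcal/mol. On the fork itself, the E-alkene path is favoured over the Z-alkene path, of the paths computed.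

Now the two products. Between them, the reaction energy in electronic energy between the separate, relaxed molecules of the two sides at ωB97M-V/def2-TZVP//B3LYP-D3(BJ)/def2-SVP in the gas phase on the E-alkene path, -1.0 kcal/mol, and that on the Z-alkene path, 0.0 kcal/mol, are about the same.

One further comparison uses the method behind the geometries. There, the barrier in electronic energy above the reactant at its lowest located minimum at B3LYP-D3(BJ)/def2-SVP in the gas phase on the Z-alkene path, 24.8 kcal/mol, is higher than that on the E-alkene path, 23.3 kcal/mol.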